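The groups on the reacting atoms can be read straight from the drawing of `C[N+:4](=[CH2:6])[N-:2]C(=O)C(F)(F)F.COC(=O)OC[C:3]#[CH:7]>>COC(=O)OC[C:3]1=[CH:7][N:2](C(=O)C(F)(F)F)[N:4](C)[CH2:6]1`. As drawn, from left to right, this step is a 1,3-dipolar cycloaddition of an azomethine imine to an alkyne. In the azomethine imine `C[N+:4](=[CH2:6])[N-:2]C(=O)C(F)(F)F`, N4 carries the formal positive charge, a methyl group and a double bond to the methylene end C6. N4 is also joined by a single bond to N2, which carries the formal negative charge and a trifluoroacetyl group, attached through its carbonyl carbon. The alkyne `COC(=O)OC[C:3]#[CH:7]` is terminal: C7 bears one hydrogen, and C3 bears a methylene group, which in turn carries the methyl carbonate group through oxygen. The reacting ends of the azomethine imine are C6 and N2, and those of the alkyne are C3 and C7. Two bonds form: C6-C3 joins the methylene end to the substituted alkyne carbon, and N2-C7 joins the acylated nitrogen to the terminal alkyne carbon. C6-N4 drops to a single bond. C3-C7, a triple bond in the alkyne, is a double bond in the product. The product `COC(=O)OC[C:3]1=[CH:7][N:2](C(=O)C(F)(F)F)[N:4](C)[CH2:6]1` carries no formal charge on N2 or N4 and holds a new five-membered ring. On geometries from B3LYP-D3(BJ)/def2-SVP throughout: electronic energies in the gas phase, with barriers from the separated molecules. 11.1 kcal/mol at M06-2X/def2-TZVP, 10.2 kcal/mol at ωB97M-V/def2-TZVP: this step's barrier moves by -0.9 kcal/mol between the two. Among the 392 steps of its class computed alike the median move is -1.1 kcal/mol; between -1.6 kcal/mol and -0.5 kcal/mol lie eight of ten: this step lies inside that span. For a next step of this class computed alike, add the class's median to its barrier at M06-2X/def2-TZVP and allow 0.6 kcal/mol either way for the barrier at ωB97M-V/def2-TZVP: for eight of ten or more of the counted steps the allowance was enough. By themselves this step's two barriers differ by 0.9 kcal/mol; the sum with the median, 10.0 kcal/mol, is 0.2 kcal/mol off, within the allowance. This step is itself among the 392 steps counted.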